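Question: along the path of the step `CC1(C2CCCC2)C[C:8](=[O+:3][O-:2])C1>>CC1(C2CCCC2)C[C:8]2(C1)[O:3][O:2]2`, which bonds change, where does the transition state lie and how high is the barrier?

Answer: as drawn, no bond breaks; C8-O2 forms as the one new bond, and C8-O3 drops to a single bond. The step drawn here, read from left to right, is a closure of a carbonyl oxide to a dioxirane.

Read the left side atom by atom. C8 is a ring carbon with a double bond to O3, O3 carries the formal positive charge, and O2, bound to O3 alone, carries the formal negative charge. C8, O3 and O2 form an open chain on the left, and the step joins its two ends. The carbon ring of the reactant has four members. Two methylene groups link the carbon of the carbonyl oxide to a quaternary ring carbon that bears a methyl group and a cyclopentyl group. On the right side C8 is bound to both O3 and O2, and both oxygens are neutral as drawn. The product holds a new three-membered ring of one carbon and two oxygens, and this ring shares one carbon with the four-membered ring. Everything outside C8, O3 and O2 is drawn alike on both sides.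

Unless the sentence names something else, read every energy as electronic energy at B3LYP-D3(BJ)/def2-SVP in the gas phase and every barrier as measured from the minimum at the reactant end of the path. By bond order is meant the Wiberg bond order in the IAO basis, by charge the IAO charge.

The bond to look at on the path is C8-O2, the one that forms: 2% of the way along the stretch of the path in which the bonds change, the electronic energy at B3LYP-D3(BJ)/def2-SVP in the gas phase lies 19.7 kcal/mol above the minimum at the reactant end of the path; C8-O2 measures 2.01 Å (bond order 0.34). Where does the transition state lie? The transition state comes at 4% of the stretch of the path in which the bonds change. How high is the barrier? The calculation gives a 19.8 kcal/mol barrier at B3LYP-D3(BJ)/def2-SVP in the gas phase, in electronic energy, above the minimum at the reactant end of the path. Beside it stands an 18.0 kcal/mol barrier at ωB97M-V/def2-TZVP//B3LYP-D3(BJ)/def2-SVP in the gas phase, in electronic energy, above the minimum at the reactant end of the path. Is the transition state early or late? Judged by how far the bond change has come at the transition state, 9% (under 40% early, over 60% late), the transition state is early; the per cent of the stretch says where it lies on the way, which is another measure. The path runs in one stage.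

At which point of the stretch does C8-O2 get through the middle of its change? C8-O2 reaches half of its change at 40% of the stretch of the path in which the bonds change. Then C8-O2 is again the bond to look at: 79% of the way along the stretch of the path in which the bonds change, the electronic energy at B3LYP-D3(BJ)/def2-SVP in the gas phase lies 2.5 kcal/mol below the minimum at the reactant end of the path; C8-O2 measures 1.56 Å (bond order 0.83). The point at 79% of that stretch is not the path's end: its energy stands 18.7 kcal/mol above the minimum at the product end of the path. The step as drawn has a -21.2 kcal/mol reaction energy at B3LYP-D3(BJ)/def2-SVP in the gas phase, in electronic energy, between the minima at the two ends of the path.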